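`O=[N+]([O-])c1cccc(C[C:1]#[CH:7])c1.C[B:3](Cl)[Cl:4]`

Note to self on what "the barrier" means for one saddle point. The structures come first. The alkyne has two ends: C7 is terminal and carries one hydrogen, while C1 carries a methylene group, and that methylene links to a benzene ring bearing a nitro group. On the other molecule, boron B3 carries a methyl group and two chlorines, and Cl4 is one of those two chlorines. The whole step as drawn: `O=[N+]([O-])c1cccc(C[C:1]#[CH:7])c1.C[B:3](Cl)[Cl:4]>>C[B:3](Cl)/[C:1](Cc1cccc([N+](=O)[O-])c1)=[CH:7]\[Cl:4]`. Reading across, C1-B3 forms, C7-Cl4 forms and B3-Cl4 breaks, while C1-C7 is drawn triple on the left and double on the right. As drawn, from left to right, this step is a haloboration of an alkyne, boron and the halogen adding to one side over four centres.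

Open questions for this one saddle point: how high does it stand, and how far does that number move from one kind of energy to the next? The level is ωB97M-V/def2-TZVP//B3LYP-D3(BJ)/def2-SVP in the gas phase, the energies are given in electronic energy and a barrier is counted from the separated molecules, unless something else is named. The starting figure for this step is a barrier of 19.7 kcal/mol above the separated molecules, in electronic energy at ωB97M-V/def2-TZVP//B3LYP-D3(BJ)/def2-SVP in the gas phase.

Zero-point energy comes next, and with it the calculation has a barrier of 20.6 kcal/mol above the separated molecules, in electronic energy with zero-point energy at ωB97M-V/def2-TZVP//B3LYP-D3(BJ)/def2-SVP in the gas phase. Going from electronic energy to electronic energy with zero-point energy at B3LYP-D3(BJ)/def2-SVP in the gas phase moves the barrier, counted from the separated molecules, by 0.9 kcal/mol: the two values count as about the same. Enthalpy is the next kind, and here the step shows a barrier of 20.0 kcal/mol above the separated molecules, in enthalpy at ωB97M-V/def2-TZVP//B3LYP-D3(BJ)/def2-SVP in the gas phase. Going from electronic energy to enthalpy at B3LYP-D3(BJ)/def2-SVP in the gas phase moves the barrier, counted from the separated molecules, by 0.3 kcal/mol: the two values count as about the same.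

Then free energy. In its plain harmonic form, the step comes out with a barrier of 34.9 kcal/mol above the separated molecules, in free energy (harmonic, 1 atm) at ωB97M-V/def2-TZVP//B3LYP-D3(BJ)/def2-SVP in the gas phase. Going from electronic energy to free energy (harmonic, 1 atm) at B3LYP-D3(BJ)/def2-SVP in the gas phase raises the barrier, counted from the separated molecules, by 15.2 kcal/mol.

Now the low modes. Grimme's treatment places each vibration's entropy between that of a harmonic oscillator and that of a free rotor, the softer the vibration the closer to the rotor, while zero-point energy and enthalpy stay harmonic. With that treatment the saddle point stands at a barrier of 35.3 kcal/mol above the separated molecules, in free energy (low modes after Grimme, 1 atm) at ωB97M-V/def2-TZVP//B3LYP-D3(BJ)/def2-SVP in the gas phase. Going from electronic energy to free energy (low modes after Grimme, 1 atm) at B3LYP-D3(BJ)/def2-SVP in the gas phase raises the barrier, counted from the separated molecules, by 15.6 kcal/mol.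

The standard state is the final item on my list. Taking the harmonic free energy to the molar standard state brings a barrier of 33.0 kcal/mol above the separated molecules, in free energy (harmonic, 1 M) at ωB97M-V/def2-TZVP//B3LYP-D3(BJ)/def2-SVP in the gas phase. Going from electronic energy to free energy (harmonic, 1 M) at B3LYP-D3(BJ)/def2-SVP in the gas phase raises the barrier, counted from the separated molecules, by 13.3 kcal/mol. The low-mode version in the molar standard state has a barrier of 33.4 kcal/mol above the separated molecules, in free energy (low modes after Grimme, 1 M) at ωB97M-V/def2-TZVP//B3LYP-D3(BJ)/def2-SVP in the gas phase. Going from electronic energy to free energy (low modes after Grimme, 1 M) at B3LYP-D3(BJ)/def2-SVP in the gas phase raises the barrier, counted from the separated molecules, by 13.7 kcal/mol.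

Where does the step lead? The calculation finds a reaction energy that comes to -7.6 kcal/mol between the minima at the two ends of the path, in electronic energy at ωB97M-V/def2-TZVP//B3LYP-D3(BJ)/def2-SVP in the gas phase. The step shows a reaction energy that comes to -8.4 kcal/mol between the minima at the two ends of the path, in electronic energy at B3LYP-D3(BJ)/def2-SVP in the gas phase.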